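I start with what the forecaster could see. It saw the structures, the bonds that change, the level, the medium and what was asked. It saw no number of the calculation. I take the same seat and read the drawing.

The reaction as drawn is `Clc1ccc([N:7]=[N+:1]=[N-:3])cc1.c1csc([C:9]#[CH:4])c1>>Clc1ccc(-[n:7]2[n:1][n:3][cH:4][c:9]2-c2cccs2)cc1`. As drawn, from left to right, this step is a 1,3-dipolar cycloaddition of an azide to an alkyne. Partner A is `[N-:3]=[N+:1]=[N:7]c1ccc(Cl)cc1`, which bears N1, N3 and N7, and partner B is `[CH:4]#[C:9]c1cccs1`, which bears C4 and C9. N7 carries the chlorophenyl ring. N1 stands in the middle of the azide chain, and N3 stands at its open end. C9 carries the thiophene ring, and C4 carries the hydrogen. Two bonds must form: N7-C9 and N3-C4. The product holds a new five-membered ring. N7, N1, N3, C4 and C9 are its members.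

How high is the climb? The forecaster reasoned that the chloro group would slightly lower the orbitals of the azide. It reasoned, mistakenly, that the thienyl group would lower the orbitals of the alkyne as well, when in fact that conjugated ring lowers the LUMO but raises the HOMO. The forecaster concluded that neither partner would have a strong push-pull advantage. Bringing two molecules together should also cost an entropy penalty. The forecaster reasoned that this penalty would put the free-energy barrier over the electronic one. It concluded with one figure for the free-energy barrier.

What should the saddle point look like? The forecaster expected both new bonds to close in one transition state. It reasoned that N3-C4 should be the shorter bond because it would join the terminal nitrogen to the terminal carbon. It reasoned that N7-C9 should be the longer bond because it would join the two substituted centers. The forecaster gave each bond a length. It expected both bonds to be short of their final lengths at that point. It pictured the azide and the alkyne already bending. The forecaster concluded that the transition state would stand in the middle of the path.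

Now I open the calculation. The path has a single stage. Its saddle point has a single imaginary frequency of 422i cm-1. I go to the bond between the substituted centers. The optimised structure has N7-C9 at 2.35 Å at the transition state. The forecast of 2.35 Å for N7-C9 was exactly right, which counts as a hit. The terminal atoms are next. Here the structure has N3-C4 at 2.05 Å. The forecast of 2.15 Å for N3-C4 was 0.10 Å too long, which counts as a hit. For scale I look across to the closed ring, which has N7-C9 at 1.37 Å at the product end of the path and N3-C4 at 1.36 Å.

Next comes the price of reaching the saddle point. Unless something else is named, barriers are counted from the separated molecules and given in free energy (low modes after Grimme, 1 M), in the gas phase, at ωB97M-V/def2-TZVP//B3LYP-D3(BJ)/def2-SVP. Partner A pays an electronic distortion energy of partner A of 19.8 kcal/mol at B3LYP-D3(BJ)/def2-SVP in the gas phase. Partner B pays an electronic distortion energy of partner B of 7.6 kcal/mol at B3LYP-D3(BJ)/def2-SVP in the gas phase. Contact brings an electronic interaction energy of -15.6 kcal/mol between the two distorted partners at the transition state at B3LYP-D3(BJ)/def2-SVP in the gas phase. Those terms belong with a barrier of 11.9 kcal/mol in electronic energy above the separated molecules at B3LYP-D3(BJ)/def2-SVP in the gas phase. Now I turn to the quantity that was forecast. The calculation arrives at a barrier of 31.3 kcal/mol in free energy (low modes after Grimme, 1 M) above the separated molecules at ωB97M-V/def2-TZVP//B3LYP-D3(BJ)/def2-SVP in the gas phase. The blind forecast of 37.0 kcal/mol for the barrier in free energy (low modes after Grimme, 1 M) above the separated molecules at ωB97M-V/def2-TZVP//B3LYP-D3(BJ)/def2-SVP in the gas phase was 5.7 kcal/mol too high. Across the saddle point waits a -53.3 kcal/mol reaction energy in free energy (low modes after Grimme, 1 M) between the separate, relaxed molecules of the two sides at ωB97M-V/def2-TZVP//B3LYP-D3(BJ)/def2-SVP in the gas phase.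

One question remains: how far have the bonds come? Charges are IAO charges and bond orders are Wiberg bond orders in the IAO basis, at B3LYP-D3(BJ)/def2-SVP. The new contacts are N7-C9 with a bond order of 0.20 at the transition state and N3-C4 with a bond order of 0.37. The old multiple bonds are N1-N3 with a bond order of 2.08 and C9-C4 with a bond order of 2.45. Charge has also moved between the molecules: partner A has taken up 0.05 e of charge at the transition state, and partner B has given up 0.05 e of charge at the transition state. I check the motion in the imaginary mode. Of the stretching of the two forming bonds in the imaginary mode, N7-C9 makes up 25%. I check the sequence as well. Along the path N3-C4 changes before N7-C9. Now I count the progress of each new bond. N7-C9 stands at 16% of its change in bond order at the transition state. N3-C4 stands at 27% of its change in bond order. On average the two forming bonds stand at 22% of their change in bond order. The blind forecast that the transition state would be central does not hold: the transition state is early.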